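A: The bonds in `[CH:1](CC(O)=O)N1C(=O)[C@@H](C)S[C@@H]1c1cc(Oc2ccc(C(C)(C)C)cc2)ccc1.[CH2:4]=[CH:2]C(=O)OC>>c1(ccc(Oc2cccc([C@@H]3N(C([C@@H](C)S3)=O)[C@@H:1](CC(=O)O)[CH2:4][CH:2]C(=O)OC)c2)cc1)C(C)(C)C`: C1-C4 forms, and C4-C2 becomes single.

B: Does anything break outright?

A: As drawn, no bond is lost entirely. In kind, the step is an attack of a carbon radical on an alkene that carries an acceptor group.

B: What sits on the reacting atoms?

A: C1 carries one hydrogen, the ring nitrogen and a methylene group bearing the carboxylic acid. That nitrogen belongs to a five-membered ring that also holds sulfur and a carbonyl group. C4 is the methylene end of the alkene; C2 carries one hydrogen and the ester group.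

B: And in the product?

A: C1 has C4 as its new neighbour, and the open valence stands on C2, beside the ester group.

B: So the questions are these. How close are C1 and C4 at the transition state? How far has C4-C2 stretched there? How high is the barrier, and where does the step finish?

A: The transition state shows C1-C4 of length 2.26 Å at the saddle point, with C4-C2 measuring 1.36 Å in the transition structure.

B: What do we hold that second distance against?

A: Beside it stand a C4-C2 distance of 1.32 Å at the path's start and a C4-C2 distance of 1.48 Å at the path's end. For the other bond the computation shows C1-C4 at 1.55 Å at the product end.

B: Now the energy.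

A: The source of geometries and energies is OrbMol v2 (a neural network potential). Barriers count from the two partners' complex, in gas-phase free energy (Grimme's treatment of low modes, 1 atm and 298 K). The addition needs a barrier that comes to 5.7 kcal/mol. The barrier is counted from one conformer and arrangement of the partners, and a lower one may exist.

B: And the balance of the step?

A: The step comes out with a reaction energy that comes to -15.9 kcal/mol between the two end minima. The potential imitates ωB97M-V/def2-TZVPD.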